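Reading the left side first. In `[CH:4]#[N+:9][S-:7]`, the nitrile sulfide, C4 carries a lone hydrogen and is triply bonded to N9, which has a formal plus charge, while the terminal S7 has a formal minus charge. In `Cc1cccc(/[CH:2]=[N:1]/C)c1`, the imine, C2 carries a hydrogen and a phenyl ring with a methyl group meta to C2, and N1 carries a methyl group; N1-C2 is the double bond here. The right side is a single molecule, `Cc1cccc([C@@H:2]2[S:7][N:9]=[CH:4][N:1]2C)c1`.

As drawn, from left to right, this step is a 1,3-dipolar cycloaddition of a nitrile sulfide to an imine.

Two bonds form. C4-N1 joins the hydrogen-bearing carbon end of the nitrile sulfide to the methyl-bearing nitrogen of the imine. S7-C2 joins the sulfur end to the aryl-bearing carbon. No atom pair loses its bond outright on the way across the arrow. C4-N9, triple on the left, is a double bond on the right, and N1-C2 drops to a single bond. The product has one new ring of five atoms: one sulfur, two nitrogens and two carbons. S7 starts as a terminal atom with one bond and ends as a ring atom with two. C2 is a stereocentre on the right, drawn with one configuration. The formal plus and minus charges of the left side are gone, and the product is drawn with no formal charges at all.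

Each reaction energy is the difference between the separate, relaxed molecules of the two sides: what the product side has, less what the reactant side has; the class is one in which two molecules become one; geometries, harmonic frequencies and energies are all computed at B3LYP-D3(BJ)/def2-SVP in the gas phase; each species counts as an ideal gas at 1 atm, 298.15 K. This step's reaction energy: -42.4 kcal/mol in electronic energy, -27.1 kcal/mol in free energy; the correction is +15.3 kcal/mol. The entropy term alone comes to +12.0 kcal/mol: the product is one molecule where two moved and turned freely, and that motion is now vibration; the rest of the correction, +3.3 kcal/mol, is zero-point energy and thermal enthalpy. For the 22,021 computed steps of whatever class in which two molecules become one, the largest with 28 non-hydrogen atoms, around a median of +18.1 kcal/mol, four in five of the corrections lie from +16.1 kcal/mol to +19.7 kcal/mol; so a step of no known class is estimated by its electronic reaction energy plus 18.1 kcal/mol, with 2.0 kcal/mol as the margin. The margin is too narrow for some kinds of joining, though, whose correction is only about 15 kcal/mol. Counting this class alone, 69 steps give a median correction of +17.5 kcal/mol, four in five between +15.9 kcal/mol and +18.8 kcal/mol; the step told here stands under that range. Knowing the class sharpens the estimate: add 17.5 kcal/mol to the electronic reaction energy of a further step to reach the one in free energy, margin 1.6 kcal/mol (how far that range reaches from its median); the two margins come from how far the corrections scatter; the error of the level itself is in neither. The coarser rule, worked on this step, gives -24.3 kcal/mol where the calculation has -27.1 kcal/mol: 2.8 kcal/mol apart, outside the coarser rule's margin of 2.0 kcal/mol. The class's rule on this step: -42.4 kcal/mol plus 17.5 kcal/mol gives -24.9 kcal/mol, 2.2 kcal/mol from the computed -27.1 kcal/mol, outside the class's margin of 1.6 kcal/mol; the nearer estimate is the class's.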